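`COc1ccc([C:9]#[N+:6][CH2-:1])cc1.FC[C:8]#[CH:3]`

What does a 4-methoxyphenyl group in place of hydrogen on C9 do to the barrier and to the transition state of this ring closure? The two reactions as drawn are `COc1ccc([C:9]#[N+:6][CH2-:1])cc1.FC[C:8]#[CH:3]>>COc1ccc([C:9]2=[N:6][CH2:1][C:8](CF)=[CH:3]2)cc1` for the 4-methoxyphenyl member and `[CH:9]#[N+:6][CH2-:1].FC[C:8]#[CH:3]>>FC[C:8]1=[CH:3][CH:9]=[N:6][CH2:1]1` for the hydrogen member. In both, C9 is triply bonded to N6, which carries the formal positive charge, and C1 is a methylene end with the formal negative charge. The alkyne `[CH:3]#[C:8]CF` is the same partner in both: C3 bears hydrogen and C8 bears the fluoromethyl group. Two bonds form, C9-C3 and C1-C8. Each product has a five-membered ring. The varied group sits directly on C9, an atom that gains a bond. C1, C3 and C8 carry the same groups in both members.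

From these structures the forecaster pictured the parent dipole as very reactive, with bare ends and almost no penalty on approach. It reasoned that an aryl group on C9 would spread the charge of the dipole and that this stabilization would be partly given up at the transition state. It expected the ring to obstruct the approach to C3. The forecaster judged the donating effect of the methoxy group to be secondary. The forecaster concluded that the hydrogen member would have the lower barrier and guessed a size for the gap.

The level is ωB97M-V/def2-TZVP//B3LYP-D3(BJ)/def2-SVP in the gas phase and the energies are given in electronic energy, unless something else is named; a barrier is counted from the separated molecules. The direction comes first: the blind forecast that the hydrogen member would have the lower barrier does not hold: the barrier in electronic energy above the separated molecules at ωB97M-V/def2-TZVP//B3LYP-D3(BJ)/def2-SVP in the gas phase for the hydrogen member, 6.5 kcal/mol, is higher than that for the 4-methoxyphenyl member, 5.4 kcal/mol. The blind forecast of 4.0 kcal/mol for the gap by which the hydrogen member would lie below the other, both barriers taken in electronic energy above the separated molecules at ωB97M-V/def2-TZVP//B3LYP-D3(BJ)/def2-SVP in the gas phase, came out 5.1 kcal/mol too large. Across the pair, the barrier in electronic energy above the separated molecules at ωB97M-V/def2-TZVP//B3LYP-D3(BJ)/def2-SVP in the gas phase of the 4-methoxyphenyl member lies 1.1 kcal/mol below that of the hydrogen member.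

Now the two transition states, taken bond by bond. By bond order is meant the Wiberg bond order in the IAO basis, at B3LYP-D3(BJ)/def2-SVP. The varied group stands on C9. The next bond to ask about is C9-C3, the new bond at that atom. The two members are about the same in the C9-C3 distance, the share of its change in bond order that C9-C3 has made and the share of its change in bond order that C1-C8 has made, all at the transition state. The other new bond closes at the methylene end C1, two bonds away from C9 through N6. At that end, C1-C8 at the transition state of the 4-methoxyphenyl member, 2.62 Å, is longer than that bond at the transition state of the hydrogen member, 2.57 Å.

Within each member the two new bonds can then be set beside each other. C9-C3 at the transition state of the hydrogen member, 2.39 Å, is shorter than C1-C8, 2.57 Å, and C9-C3 and C1-C8 are about equally far along at the transition state of the hydrogen member. C1-C8 at the transition state of the 4-methoxyphenyl member, 2.62 Å, is longer than C9-C3, 2.41 Å. On the position along the path, the transition state is early in both members. The step ends in the ring products, and the reaction energy in electronic energy between the separate, relaxed molecules of the two sides at ωB97M-V/def2-TZVP//B3LYP-D3(BJ)/def2-SVP in the gas phase for the hydrogen member, -97.3 kcal/mol, and that for the 4-methoxyphenyl member, -98.0 kcal/mol, are about the same. Finally, the barrier in electronic energy above the separated molecules at B3LYP-D3(BJ)/def2-SVP in the gas phase for the 4-methoxyphenyl member, 2.4 kcal/mol, is lower than that for the hydrogen member, 4.1 kcal/mol.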